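Take `FC(F)(F)c1ccc([N:4]=[N+:7]=[N-:1])cc1.CNC(=O)[CH:3]=[CH2:6]>>CNC(=O)[C@H:3]1[N:4](c2ccc(C(F)(F)F)cc2)[N:7]=[N:1][CH2:6]1`: do N4-C3 and N1-C6 have to be made, and which bonds have to be broken?

The step drawn here, read from left to right, is a 1,3-dipolar cycloaddition of an azide to an alkene.

One molecule on the left is a benzene ring with the trifluoromethyl group at one position and, para to it, the chain of N4, N7 and N1. N4 is bonded to the ring carbon, N7 carries a formal positive charge, and N1, at the end of the chain, carries a formal negative charge. The other molecule is an amide of acrylic acid. C3 bears one hydrogen and the amide carbonyl carbon, C6 is a methylene end with two hydrogens, and the amide nitrogen bears a methyl group and a hydrogen.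

On the product side, N4-C3 is a new bond, and N1-C6 is a new bond. No pair of atoms comes apart in the drawing. What goes is one bond out of each of two double bonds: C3-C6 drops to a single bond, and N4-N7 drops to a single bond.

The product is one molecule, built around a five-membered ring of N4, N7, N1, C6 and C3. The ring's one double bond joins N7 and N1, and the drawing shows no formal charge on either atom. N4 has three single bonds, to the benzene ring, to N7 and to C3. C3 has four different neighbours and is drawn with a defined configuration. C6 is a ring methylene between N1 and C3.

Only the level of the energy changes: the geometries are those of B3LYP-D3(BJ)/def2-SVP; electronic energies in the gas phase are used throughout; each reaction energy is taken between the separate, relaxed molecules of the two sides. From B3LYP/def2-SVP to B3LYP-D3(BJ)/def2-SVP this step's reaction energy goes from -21.2 kcal/mol to -29.6 kcal/mol: a shift of -8.4 kcal/mol. Within the class, over 636 counted steps, the same change of level shifts the reaction energy by -7.5 kcal/mol in the median, by -9.2 kcal/mol to -6.0 kcal/mol in eight of ten; this step is among those counted and lies inside that span. As to a further step of the class, the reaction energy at B3LYP-D3(BJ)/def2-SVP is estimated as the one at B3LYP/def2-SVP less 7.5 kcal/mol; the margin is 1.7 kcal/mol, that span's farthest reach from its median; it is the shift's spread that the margin measures: how near either level comes to the true value is another matter. Worked on this step, -21.2 kcal/mol less 7.5 kcal/mol makes -28.7 kcal/mol, where B3LYP-D3(BJ)/def2-SVP gives -29.6 kcal/mol; 0.9 kcal/mol apart, inside the margin.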